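At the reactant end of the path stands one molecule, `C=[C:8](C)[CH2:2][NH:3][CH:9]=O`, with every bond still as drawn. The methylene carbon C2 links the alkene carbon C8 to the nitrogen N3, and N3 carries the formyl carbon C9. C8 also bears a methyl group and a terminal methylene end.

The products are `[NH:3]=[CH2:2]` and `C=[C:8](C)[CH:9]=O`. Reading one side against the other shows what has to happen. The bond C8-C9 forms. The bond C2-C8 breaks, and the bond N3-C9 breaks. The bond C2-N3 rises to a double bond. The unit of C2 and N3 leaves from between C8 and C9, and the formyl group ends up on the alkene carbon. The four reacting atoms C2, N3, C9 and C8 make up a ring of four atoms at the transition state.

Three questions are open. Where on the path does the transition state lie? Does the path have one stage or several? And how do the two breaking bonds stand relative to each other at the top?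

Two conventions come before the numbers. For the bonds, by bond order is meant the Wiberg bond order in the IAO basis. For the energies, unless something else is named, an energy here is an electronic energy at B3LYP-D3(BJ)/def2-SVP in the gas phase, and a barrier is counted from the minimum at the reactant end of the path.

What is there to look at in the opening part of the stretch? The distance between C8 and C9, which are not bonded in the reactant, and the two single bonds that hold the departing unit. In the calculation, at 26% of the stretch of the path in which the bonds change the electronic energy at B3LYP-D3(BJ)/def2-SVP in the gas phase is 58.4 kcal/mol above the minimum at the reactant end of the path, with C8-C9 at 2.16 Å (bond order 0.12), C2-C8 at 1.74 Å (0.88), N3-C9 at 1.47 Å (0.96).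

The next thing to look for is the top of the profile and its place on the path. According to the computed path, the transition state comes at 52% of the stretch of the path in which the bonds change. As for its character, judged by how far the bond changes have come, the transition state is central.

How high is that top? The optimised saddle point corresponds to a barrier of 96.3 kcal/mol in electronic energy above the minimum at the reactant end of the path at B3LYP-D3(BJ)/def2-SVP in the gas phase. A single-point energy on the same geometry yields a barrier of 98.3 kcal/mol in electronic energy above the minimum at the reactant end of the path at ωB97M-V/def2-TZVP//B3LYP-D3(BJ)/def2-SVP in the gas phase.

Does the molecule pause anywhere between the two ends? The profile settles this: the path runs in one stage.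

Of the two bonds that break, which has come further at the top? Here the bond orders speak: at the transition state, C2-C8 is further along than N3-C9. Each bond also has its own midpoint on the path. For the new bond, C8-C9 reaches half of its change at 49% of the stretch of the path in which the bonds change. For the bonds that are given up, C2-C8 reaches half of its change at 47% of that stretch, and N3-C9 reaches half of its change at 57% of that stretch.

What remains is the side beyond the top, where the interest lies in what still ties the two fragments to each other. The contacts to watch are those of C2 with C8 and of N3 with C9, beside the new link of the formyl carbon to the alkene carbon. The calculation finds that at 76% of the stretch of the path in which the bonds change the electronic energy at B3LYP-D3(BJ)/def2-SVP in the gas phase is 74.7 kcal/mol above the minimum at the reactant end of the path, with C8-C9 at 1.62 Å (bond order 0.89), C2-C8 at 2.34 Å (0.07), N3-C9 at 1.90 Å (0.30).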